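Start with what sits on the reacting atoms in `COC[C:7](/[CH:8]=[CH:2]\[CH:5]=[CH:1]\C)=[C:3]=O>>COC[C:7]1=[CH:8][CH:2]=[CH:5][C@H:1](C)[C:3]1=O`: C1, at one end of the chain, carries a methyl group and a hydrogen, and C3, at the other end, is the ketene carbon with its oxygen, bonded to C7, which carries the methoxymethyl group. As drawn, from left to right, this step is a six-electron ring closure of a dienylketene to a cyclohexa-2,4-dienone. What do you have on the left? One open chain, `C/[CH:1]=[CH:5]/[CH:2]=[CH:8]\[C:7](=[C:3]=O)COC`: along it you read the ketene double bond C3-C7, then the single bond C7-C8, the double bond C8-C2, the single bond C2-C5 and the double bond C5-C1. Which bond is new? C3-C1 forms and joins the two ends of the chain. What happens to the others? C3-C7 drops to a single bond, C7-C8 rises to a double bond, C8-C2 drops to a single bond, C2-C5 rises to a double bond, and C5-C1 drops to a single bond. What is new in `COC[C:7]1=[CH:8][CH:2]=[CH:5][C@H:1](C)[C:3]1=O`? A six-membered ring, in which C3 now bears the oxygen as a ring ketone and C1 is a stereocentre. The geometries come from B3LYP-D3(BJ)/def2-SVP; the barriers, electronic energies in the gas phase, count from the reactant at its lowest located minimum. The barrier of this step: 10.8 kcal/mol at B3LYP/def2-SVP; 8.0 kcal/mol at B3LYP-D3(BJ)/def2-SVP; the move, -2.8 kcal/mol. Of its class 115 steps are computed alike: for them that move has a median of -2.0 kcal/mol, and eight of ten lie between -3.6 kcal/mol and -1.0 kcal/mol: this step lies inside that span. What carries over to a next step computed alike is the barrier at B3LYP/def2-SVP plus the class's median, with an allowance of 1.6 kcal/mol, as an estimate of the barrier at B3LYP-D3(BJ)/def2-SVP: the sum lay that near in eight of ten or more of the steps counted. Taken as it is, this step's barrier at B3LYP/def2-SVP misses the one at B3LYP-D3(BJ)/def2-SVP by 2.8 kcal/mol; with the median added it reads 8.8 kcal/mol and misses by 0.8 kcal/mol: within the allowance. This step is itself among the 115 steps counted.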